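Handed the structures `O(Cc1cccc(c1)Br)c1ccc(cc1)C[N:2](Cc1ccccc1)CCC[CH2:1][Br:9]>>[Br-:9].C1[N+:2](Cc2ccc(OCc3cccc(Br)c3)cc2)(Cc2ccccc2)[CH2:1]CC1`, the forecaster thought at once of charge. In kind, the step is a ring closure in which an amine displaces bromide from its own chain. The forecaster reasoned that two neutral groups would become a separated cation and anion. The forecaster argued that this charge separation should be costly in the gas phase. It expected the barrier to bear that cost, with substantial ionic character at the saddle point.

Several features should lower the barrier. Bromide should be a good leaving group, and the primary carbon C1 should be open to attack. The tertiary nitrogen N2 should be fairly electron-rich, and the tether should bring its lone pair close to C1. The forecaster expected a nearly collinear backside approach in the five-membered closure, with a small added cost from the angle. The two benzylic groups might help stabilise the positive charge, and their hydrogens might offer weak contacts to the departing bromide. The forecaster weighed these features against the cost of separating charge and guessed a value for the barrier.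

The forecaster reasoned that costly charge separation would make the transition state late. It pictured C1-N2 as well formed and only modestly longer than in the product. It expected Br9-C1 to be stretched well beyond its normal length, with the bromide held electrostatically near the forming cation.

Geometries and energies come from OrbMol v2, a neural network potential. Throughout, the measure is gas-phase electronic energy, from the minimum at the start of the path. The computed step has a barrier of 27.0 kcal/mol. The blind forecast of 21.0 kcal/mol for the barrier turned out 6.0 kcal/mol too low. For the overall step there is a reaction energy of 4.5 kcal/mol, from the first minimum to the last, where the products remain together as an ion pair. One initial conformer underlies the barrier.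

Turning to the geometry, the calculation sets Br9-C1 measuring 1.95 Å at the path's reactant end beside C1-N2 at 1.51 Å in the path's last minimum. Wiberg bond orders were computed with GFN2-xTB. The two changing bonds show a C1-N2 bond order of 0.33 in the transition structure and a Br9-C1 bond order of 0.55. By these bond orders, the transition state lies earlier than the forecaster expected. The computed structure has C1-N2 of length 2.03 Å at the transition state. The forecast of 2.02 Å for C1-N2 turned out 0.01 Å too short. For the bond to bromide, the same structure has Br9-C1 of length 2.50 Å at the saddle point. The forecast of 2.58 Å for Br9-C1 turned out 0.08 Å too long. The potential aims to copy ωB97M-V with def2-TZVPD. The uphill reaction energy belongs to the gas phase. A polar solvent stabilises the ammonium and bromide ions, and there such a ring closure runs downhill.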